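In the step `[H]/[N:4]=[C:2](\OC=O)[CH:5]=[O:1]>>O=CO[C@@:2]12[O:1][C@@H:5]1[NH:4]2`, which bonds among N4, C2, C5 and O1 have to be made and broken, and what does the step build?

In this step, as in every member of its class, a carbon-nitrogen bond forms, a carbon-oxygen bond forms, a carbon-nitrogen double bond becomes a single bond and a carbon-oxygen double bond becomes a single bond; the members are steps that start from one molecule, all from two public data sets and recomputed here. The sorting looks at the changing bonds and at which of them share an atom, at nothing beyond in the molecule; the members hold up to 8 non-hydrogen atoms.

N4-C5 forms and C2-O1 forms: these are the two new bonds. C5-O1 drops to a single bond and N4-C2 drops to a single bond, and neither of these two breaks. The reactant is one open-chain molecule. C2 is an imine carbon: it carries a double bond to N4, a single bond to C5 and a formyloxy group, which is an ester oxygen joined to a formyl carbon with its hydrogen. N4 bears one hydrogen. C5 is an aldehyde carbon, with one hydrogen and a double bond to O1. N4, C2, C5 and O1 thus make an unbranched chain of four atoms, with N4 and O1 at its ends. The product is an isomer of the reactant, a bicyclic molecule of two three-membered rings that share the bond between the two carbons, one ring closed by nitrogen and the other by oxygen. C2 now bears N4, O1, C5 and the formyloxy group; C5 bears N4, O1, C2 and its hydrogen; N4 bears C2, C5 and its hydrogen; O1 bears C2 and C5.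

Both barriers are electronic energies in the gas phase, counted from the minimum at the reactant end of the path, on geometries from B3LYP-D3(BJ)/def2-SVP. This step's barrier is 80.2 kcal/mol at B3LYP/def2-SVP and 81.2 kcal/mol at B3LYP-D3(BJ)/def2-SVP: it moves by +1.0 kcal/mol. In its class, 36 steps computed alike, the same change comes to -0.1 kcal/mol in the median and to between -0.9 kcal/mol and +0.3 kcal/mol in eight of ten: this step lies over the upper end of that span. In the median the class hardly moves, by -0.1 kcal/mol: what matters is the allowance; the barrier at B3LYP-D3(BJ)/def2-SVP of a next step computed alike is estimated by its barrier at B3LYP/def2-SVP with the class's median added, give or take 0.8 kcal/mol: eight of ten or more of the counted steps lay inside. On this step itself the barrier at B3LYP/def2-SVP lies 1.0 kcal/mol from the one at B3LYP-D3(BJ)/def2-SVP; the median added brings it to 80.1 kcal/mol, 1.1 kcal/mol away: outside the allowance; on this step the median added makes the miss larger, not smaller. The 36 steps counted include this step.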